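When I read a step like this, I draw it out with the labels in place and leave the energies for later. Start at the reactant end of the path, with the open-chain species `CCC[C:1]([C-:4](C(F)(F)F)[N+:8](C)=[CH2:5])=[O:7]`. C4 carries the formal negative charge and the trifluoromethyl group, and it is joined to the carbonyl carbon C1 and to N8. N8 carries the formal positive charge and a methyl group, and it is double-bonded to the methylene end C5. C1 carries the propyl chain and is double-bonded to O7. Follow the chain C5, N8, C4, C1, O7: C5 and O7 are its two open ends, and they share no bond here.

Now the whole step as drawn: `CCC[C:1]([C-:4](C(F)(F)F)[N+:8](C)=[CH2:5])=[O:7]>>CCC[C:1]1=[C:4](C(F)(F)F)[N:8](C)[CH2:5][O:7]1`. The step drawn here, read from left to right, is a ring closure of an acyl azomethine ylide to a 4-oxazoline.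

The product, `CCC[C:1]1=[C:4](C(F)(F)F)[N:8](C)[CH2:5][O:7]1`, has a five-membered ring with one oxygen and one nitrogen in it. Its drawing carries no formal charges. The new bond is C5-O7, and that closes the ring. N8-C5 drops to a single bond, C1-O7 drops to a single bond, and C4-C1 rises to a double bond. In the product, C1 still has the propyl chain, C4 the trifluoromethyl group and N8 the methyl group. C5 is now a methylene between N8 and O7, and O7 is bonded to both C5 and C1.

Now to the calculation. Here the level is B3LYP-D3(BJ)/def2-SVP in the gas phase, energies are told in electronic energy and a barrier is measured from the minimum at the reactant end of the path, save where something else is named. Bond orders are Wiberg bond orders in the IAO basis and charges are IAO charges.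

The atoms to watch are C5 and O7. At 26% of the stretch of the path in which the bonds change, the electronic energy at B3LYP-D3(BJ)/def2-SVP in the gas phase is 2.9 kcal/mol above the minimum at the reactant end of the path, with C5-O7 at 2.25 Å (bond order 0.23).

How high is the transition state on the way to the C5-O7 bond? The calculation puts the climb at a 3.5 kcal/mol barrier above the minimum at the reactant end of the path, in electronic energy at B3LYP-D3(BJ)/def2-SVP in the gas phase, next to a 1.3 kcal/mol barrier above the minimum at the reactant end of the path, in electronic energy at ωB97M-V/def2-TZVP//B3LYP-D3(BJ)/def2-SVP in the gas phase.

Where does the transition state lie along the stretch in which C5-O7 forms? 44% of the stretch of the path in which the bonds change lies before the transition state.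

How far has the bond change around C5 and O7 come at the transition state? Judged by how far the bond change has come at the transition state, 30% (under 40% early, over 60% late), the transition state is early; the per cent of the stretch says where it lies on the way, which is another measure.

Where on the stretch is C5-O7 half changed? C5-O7 is half changed at 61% of the stretch of the path in which the bonds change.

Next, look at C5-O7 once again. At 77% of the stretch of the path in which the bonds change, the electronic energy at B3LYP-D3(BJ)/def2-SVP in the gas phase is 1.3 kcal/mol below the minimum at the reactant end of the path, with C5-O7 at 1.73 Å (bond order 0.67). The point at 77% of that stretch is not the path's end: its energy stands 10.0 kcal/mol above the minimum at the product end of the path. The calculation gives a -11.3 kcal/mol reaction energy between the minima at the two ends of the path, in electronic energy at B3LYP-D3(BJ)/def2-SVP in the gas phase. On the same geometries the more reliable ωB97M-V/def2-TZVP gives this step a reaction energy of -18.3 kcal/mol.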